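`C[CH:5](C)[O:1][CH:4](NN)[OH:8]`

A hydroxyl group, a hydrazinyl group, an ether oxygen and one hydrogen sit on C4 of the reactant in `C[CH:5](C)[O:1][CH:4](NN)[OH:8]>>C[CH:5](C)[OH:8].NN[CH:4]=[O:1]`. The ether oxygen O1 links C4 to C5, the methine carbon of an isopropyl group; C5 bears two methyl groups and a hydrogen, and the hydroxyl oxygen on C4 is O8. The hydrazinyl group is bonded to C4 through its inner nitrogen, which carries one hydrogen, and it ends in an amino nitrogen. A class here gathers steps in which the same bonds change; in this step a carbon-oxygen bond forms, two carbon-oxygen bonds break and a carbon-oxygen single bond becomes a double bond; its fellow members are steps that start from one molecule, from two public data sets, recomputed here. The sorting looks at the changing bonds and at which of them share an atom, at nothing beyond in the molecule; the members hold up to 10 non-hydrogen atoms. The changes are confined to the four atoms C4, O1, C5 and O8. C5-O1 breaks at the isopropyl carbon, and O8-C4 breaks at the carbon that holds the hydrazinyl group. C5-O8 forms between the hydroxyl oxygen and the isopropyl carbon, and C4-O1 rises to a double bond. At the saddle point these reacting atoms form a ring of four atoms. With both of the old single bonds broken, no link remains between the two halves of the reactant, and one molecule gives two. The products are isopropyl alcohol `C[CH:5](C)[OH:8]`, in which C5 now bears O8 as its hydroxyl oxygen, and formohydrazide `NN[CH:4]=[O:1]`, in which C4 bears O1 as a carbonyl oxygen, a hydrogen and the hydrazinyl nitrogen. Measured from the minimum at the reactant end of the path, the two barriers share one level, B3LYP-D3(BJ)/def2-SVP, which also gave geometries and harmonic frequencies; the gas counts as ideal, 1 atm, 298.15 K; in this class one molecule passes through the saddle point. To reach a free energy of activation the electronic barrier is corrected for zero-point energy, for thermal enthalpy and, through minus the temperature times its change, for entropy. In electronic energy the barrier is 63.8 kcal/mol, in free energy 60.3 kcal/mol: this step's correction comes to -3.5 kcal/mol. A lone molecule gives up neither its translation nor much of its rotation on the way up, so the entropy term stays small: -0.2 kcal/mol. The class is counted over 110 steps: their median correction is -2.1 kcal/mol, and four in five of them fall between -3.4 kcal/mol and -0.9 kcal/mol; the step told here lies under that range. The rule to carry over: electronic barrier less 2.1 kcal/mol gives the barrier in free energy, within 1.3 kcal/mol for at least four in five counted steps. The rule's answer for this step is 61.7 kcal/mol, the calculated barrier 60.3 kcal/mol; they part by 1.4 kcal/mol: outside the margin.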